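`FC(F)(F)[C:9]1=[N:2][C@H:1](F)[CH2:7]1>>FC(F)(F)[C:9](=[CH2:7])/[N:2]=[CH:1]/F`

`CO[C@H:1]1[CH2:7][C:9](C(F)(F)F)=[N:2]1>>CO/[CH:1]=[N:2]/[C:9](C(F)(F)F)=[CH2:7]`

The two reactions shown share their class: either one, taken from left to right as drawn, is a four-electron ring opening of a 1-azetine.

One swap between the two structures: the fluoro member has a fluorine atom on C1, and the methoxy member has a methoxy group there, bound through its oxygen. Left-hand side of both members: a four-membered ring holding one nitrogen, with a trifluoromethyl group on the ring carbon of the carbon-nitrogen double bond. In that ring, C1 is joined to N2 and to C7, and C9 is double-bonded to N2. Right-hand side of both members: an open chain with no ring, running from the methylene end C7 through C9 and N2 to C1. The bond changes are the same for both. C7-C1 breaks. C7-C9 rises to a double bond. N2-C1 rises to a double bond. C9-N2 drops to a single bond. The swapped group stands directly on C1 on both sides, an atom whose bonds change. On the left, C1 is a ring carbon and a stereocentre, carrying the group, one hydrogen, and its bonds to N2 and C7. On the right, C1 is the chain end, carrying the group, one hydrogen, and its double bond to N2.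

Which member has the lower, that is the more negative, reaction energy is said only for differences above 1.0 kcal/mol; reactants and products keep the structures optimised at B3LYP-D3(BJ)/def2-SVP, where their harmonic frequencies are computed as well; the four reaction energies are computed at B3LYP-D3(BJ)/def2-SVP for the gas phase; a reaction energy is, for both members, the difference between the reactant and the product, each at its lowest located minimum, left-hand side subtracted from right-hand side; zero-point correction means adding, for each molecule, the energy that its harmonic vibrations keep at absolute zero.

The fluoro member's reaction energy in electronic energy amounts to -14.1 kcal/mol, the methoxy member's to -21.1 kcal/mol; the two differ by 7.0 kcal/mol, with the methoxy member the lower.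

In the zero-point-corrected energy the fluoro member shows a reaction energy of -14.9 kcal/mol, the methoxy member one of -21.4 kcal/mol, so that the methoxy member lies 6.5 kcal/mol lower.

On paper, the methoxy member's reaction forwards and the fluoro member's backwards add up to an exchange, whose energy is the methoxy member's reaction energy less the fluoro member's.

Between electronic energy and the zero-point-corrected energy the shifts in reaction energy are -0.8 kcal/mol for the fluoro member, -0.3 kcal/mol for the methoxy member: the difference goes from -7.0 kcal/mol to -6.5 kcal/mol, a change of 0.5 kcal/mol.

For 313 pairs from 264 reactions of the class, a reaction energy shifts by 0.9 kcal/mol in the median, a difference by 0.2 kcal/mol (sizes only); eight in ten differences change by 0.3 kcal/mol at most; 232 pairs can be ranked in electronic energy, and in the zero-point-corrected energy the ranking is unchanged in 228, reversed in none and lost, as too close, in 4; this pair was itself counted.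

Looking ahead to the next pair of this class, the difference in electronic energy is kept as the estimate in the zero-point-corrected energy, with 0.3 kcal/mol either way covering eight cases out of ten; in 228 of the 232 ranked pairs the lower member stays the same; one reaction energy alone shifts by 0.9 kcal/mol in the median, at least double the 0.2 kcal/mol of a difference; what is measured is the change of the kind of energy, not the error of the harmonic treatment.

For this pair the rule is off by 0.5 kcal/mol, a miss outside the 0.3 kcal/mol that covers eight pairs in ten; in electronic energy as in the zero-point-corrected energy, the lower reaction energy belongs to the methoxy member.

How often such an estimate holds was counted on some computed cases of the class; for further cases it may hold less often.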